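`COC[C:8]1=[CH:1][CH2:2][S:4](=O)(=O)[C@@H:6]1c1ccccc1`

Groups first, straight off the drawing. S4 is a sulfone sulfur: it carries two oxygens and is bonded to two ring carbons, C2 and C6. C2 is a methylene. C6 carries a phenyl group and one hydrogen, and it is a stereocentre as drawn. Next to C6 stands C8, which bears the methoxymethyl group and is double-bonded to C1. C1 has one hydrogen and links back to C2. Walking round gives C8, C1, C2, S4, C6, a five-membered ring with one carbon-carbon double bond.

The whole reaction as drawn: `COC[C:8]1=[CH:1][CH2:2][S:4](=O)(=O)[C@@H:6]1c1ccccc1>>COC/[C:8]([CH:1]=[CH2:2])=[CH:6]\c1ccccc1.O=[S:4]=O`

Compare the two sides. On the right, the sulfur stands alone with its two oxygens as sulfur dioxide, and the four ring carbons have become an open chain, C2, C1, C8, C6. So C2-S4 breaks and C6-S4 breaks: two bonds break, and no new link between two atoms forms. S4 goes from four neighbours to two. The two broken bonds are unlike as drawn: C2-S4 joins sulfur to a methylene, C6-S4 to the carbon with the phenyl group.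

Now the carbon part. C2-C1 rises to a double bond. C8-C6 rises to a double bond. C1-C8 drops to a single bond. That makes a diene with a terminal methylene at C2 and the phenyl group at the far end, on C6. The stereocentre at C6 is gone, and the drawing gives the new alkene a fixed geometry instead: the phenyl group stands on the same side of C8-C6 as the methoxymethyl group.

Energies are electronic, at B3LYP-D3(BJ)/def2-SVP; the barrier is counted from the minimum at the reactant end of the path; each number in a solvent rests on single points at the gas-phase geometries and is set against the gas phase; 0.5 kcal/mol or less counts as about the same. The calculation puts this step at a barrier of 16.7 kcal/mol in the gas phase. For acetonitrile, the conductor-like model raises the barrier by 2.0 kcal/mol; SMD raises it by 1.8 kcal/mol. For toluene, the conductor-like model raises the barrier by 1.1 kcal/mol; SMD raises it by 0.8 kcal/mol. Of the two solvents in the conductor-like model, acetonitrile gives the higher barrier, by 0.9 kcal/mol. The charges are IAO charges. The labelled atoms are S4 and the four ring carbons C1, C2, C6 and C8: C2-S4 and C6-S4 break, C2-C1 and C8-C6 rise to double bonds, and C1-C8 drops to a single bond. At the transition state the labelled atoms bear 0.64 e less charge, signs aside, than at the reactant end of the path. Take 100 steps computed alike whose labelled atoms bear over 0.10 e less charge, signs aside, at the transition state: acetonitrile in the conductor-like model lowers the barrier in 31 of them, leaves it about the same in 35 and raises it in 34; this step is among the 34 with the higher barrier; in SMD acetonitrile raises this step's barrier. On the same geometries the more reliable ωB97M-V/def2-TZVP gives this step a gas-phase barrier of 31.5 kcal/mol.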